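What sits on the atoms that react in `CC(C)[C:6]1=[CH:4][C@H:1](C)[S:7](=O)(=O)[CH2:5]1>>CC(C)[C:6](/[CH:4]=[CH:1]/C)=[CH2:5].O=[S:7]=O`? C1 carries a methyl group and a hydrogen, and it is the one stereocentre of the reactant. C4, next to it, carries a hydrogen. C6 carries the isopropyl group, C5 is a methylene carbon, and S7 carries two doubly bonded oxygens.

How are these atoms joined? The ring of `CC(C)[C:6]1=[CH:4][C@H:1](C)[S:7](=O)(=O)[CH2:5]1` has five atoms, in the sequence C1, C4, C6, C5, S7 and back to C1. C4 and C6 share the one carbon-carbon double bond of the ring. S7 is bonded to C1 and to C5, so the sulfur stands between the methyl-bearing carbon and the methylene carbon. Each carbon bonded to sulfur is also a neighbour of an alkene carbon: C1 of C4, and C5 of C6.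

What leaves, and what stays? Read across the arrow, S7 departs with both its oxygens as `O=[S:7]=O`. C1-S7 breaks and C5-S7 breaks in the same step. The four carbons of the ring stay joined as a chain, from C1 through C4 and C6 to C5.

What becomes of that chain? The product `[CH2:5]=[C:6](/[CH:4]=[CH:1]/C)C(C)C` has double bonds at C1-C4 and C6-C5, with a single bond at C4-C6 between them. The stereocentre at C1 is gone: C1 is now a doubly bonded carbon bearing one hydrogen and the methyl group, and the methyl group and C6 are drawn on opposite sides of that double bond. C5 is the methylene end of the diene, and the isopropyl group remains on C6, an inner carbon of the diene.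

How high is the pass between these structures? Each number in a solvent rests on single points at the gas-phase geometries, in electronic energy at B3LYP-D3(BJ)/def2-SVP, and is set against the gas phase; the barrier is counted from the minimum at the reactant end of the path; up to 0.5 kcal/mol counts as about the same. The calculation gives the loss of sulfur dioxide a barrier of 19.2 kcal/mol in the gas phase.

Acetonitrile raises the barrier by 0.7 kcal/mol in the conductor-like model and raises it by 0.7 kcal/mol in SMD. Toluene raises the barrier by 0.4 kcal/mol in the conductor-like model and raises it by 0.4 kcal/mol in SMD: both count as about the same as in the gas phase. In the conductor-like model the barrier comes out about the same in acetonitrile and in toluene: 0.3 kcal/mol apart.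

The charges are IAO charges. The labelled atoms are C1, C4, C5, C6 and S7, the atoms of the drawn ring: C1-S7 breaks, C5-S7 breaks, C1-C4 rises to a double bond, C6-C5 rises to a double bond and C4-C6 drops to a single bond. The labelled atoms bear 0.59 e less charge, whatever its sign, at the transition state than at the reactant end of the path. Of every 100 steps computed alike whose labelled atoms bear over 0.10 e less charge, signs aside, at the transition state, acetonitrile in the conductor-like model lowers the barrier in 31, leaves it about the same in 36 and raises it in 33: this step is one of the 33 with the higher barrier; in SMD acetonitrile raises this step's barrier. With the geometries unchanged, a better level, ωB97M-V/def2-TZVP, gives this step a gas-phase barrier of 33.3 kcal/mol.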